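`c1coc([C:9]2=[CH:2][C@@H:7]([SiH3:3])[CH:1]=[CH:6]2)c1`

Two groups stand on the five-membered carbon ring of the reactant, two ring positions apart. The silyl group sits on C7, the one saturated ring carbon, which also carries a hydrogen. A furan ring hangs from C9 through its carbon next to oxygen. C7 has two ring neighbours, C2 and C1, and each of these carries one hydrogen and belongs to a ring double bond: C2 is doubly bonded to C9, and C1 is doubly bonded to C6. A single bond joins C6 and C9, and it links the two ring double bonds.

The reaction as drawn is `c1coc([C:9]2=[CH:2][C@@H:7]([SiH3:3])[CH:1]=[CH:6]2)c1>>c1coc([C:9]2=[CH:6][C@H:1]([SiH3:3])[CH:7]=[CH:2]2)c1`. Read from left to right, silicon leaves C7 and stands on C1 on the right-hand side. There C6 lies between the silyl-bearing carbon and C9, in the place that C2 occupied on the left-hand side. As drawn, from left to right, this step is a [1,5]-sigmatropic shift of a silyl group around a cyclopentadiene ring.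

The drawn structures give the list of changes. Si3-C7 breaks and Si3-C1 forms. C7-C2 rises to a double bond, and so does C6-C9. C1-C6 drops to a single bond, and so does C9-C2. Each of the five ring atoms stands in at least one of these changes, and the furan ring stands in none of them.

The forecaster reasoned that the two ends were nearly the same molecule redrawn. It expected the furyl group to stay on an internal diene carbon before and after the shift. The forecaster concluded that the transition state should be central, neither early nor late. The forecaster pictured silicon bridging C7 and C1 over a delocalised ring. It reasoned that a large silicon atom with low-lying empty orbitals should bridge two carbons comfortably. The forecaster argued that the carbon skeleton would need little reorganisation. It inferred a figure for the barrier from this picture. The forecaster judged Si3-C7 and Si3-C1 to be near-degenerate partners, and it concluded that they should change in concert with neither clearly leading. One would expect, on this reasoning, a single transition state and one continuous stage, with no intermediate-like region along the way.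

The path can now be followed in numbers. To begin with, energies are given in electronic energy at B3LYP-D3(BJ)/def2-SVP in the gas phase, unless something else is named, and a barrier is counted from the minimum at the reactant end of the path. Likewise, charges are IAO charges and bond orders are Wiberg bond orders in the IAO basis.

The first place to examine is the saddle point itself. Where in the stretch of changing bonds does it stand? The transition state lies at 50% of the stretch of the path in which the bonds change. The contacts of silicon to its two ring carbons are the thing to look at there: 50% into the stretch of the path in which the bonds change, the electronic energy at B3LYP-D3(BJ)/def2-SVP in the gas phase stands at 14.9 kcal/mol above the minimum at the reactant end of the path; Si3-C1 is 2.16 Å long (bond order 0.43), Si3-C7 is 2.16 Å long (0.42). With respect to position, the blind forecast that the transition state would be central holds: judged by how far the bond changes have come, the transition state is central.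

Energy is the other measure of this point. For the climb to the saddle point the calculation finds a barrier in electronic energy above the minimum at the reactant end of the path at B3LYP-D3(BJ)/def2-SVP in the gas phase that comes to 14.9 kcal/mol. Directly beside it stands a barrier in electronic energy above the minimum at the reactant end of the path at ωB97M-V/def2-TZVP//B3LYP-D3(BJ)/def2-SVP in the gas phase that comes to 13.4 kcal/mol. On the height of the climb, the blind forecast of 14.0 kcal/mol for the barrier in electronic energy above the minimum at the reactant end of the path at B3LYP-D3(BJ)/def2-SVP in the gas phase lies 0.9 kcal/mol under the calculated value and counts as a hit.

The next place to examine is the closing edge of the stretch, with the same two silicon contacts in view: 98% into the stretch of the path in which the bonds change, the electronic energy at B3LYP-D3(BJ)/def2-SVP in the gas phase stands at 3.2 kcal/mol above the minimum at the reactant end of the path; Si3-C1 is 1.94 Å long (bond order 0.77), Si3-C7 is 2.57 Å long (0.07). The point at 98% of that stretch is not the path's end: its energy stands 2.6 kcal/mol above the minimum at the product end of the path. The step as a whole carries a 0.6 kcal/mol reaction energy in electronic energy between the minima at the two ends of the path at B3LYP-D3(BJ)/def2-SVP in the gas phase.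

How does the path run from one minimum to the other? The blind forecast that the path would run in one stage holds: the path runs in one stage. And where along the stretch does each of the two silicon bonds reach its midpoint? Si3-C1 is half changed at 50% of the stretch of the path in which the bonds change, and Si3-C7 is half changed at 50% of that stretch. The blind forecast that the two bonds would change together along the path is left without a verdict here.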